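In `c1coc(/[CH:3]=[CH:2]/[CH:9]=[CH2:8])c1.C1COC([CH:4]=[O:5])O1>>c1coc([C@@H:3]2[CH:2]=[CH:9][CH2:8][C@@H:4](C3OCCO3)[O:5]2)c1`, a furan ring sits on C3, one end of the four-carbon chain C3, C2, C9, C8, and the other end, C8, is a bare methylene end. The aldehyde carbon C4 carries a dioxolane ring, and its oxygen O5 has no other neighbour.

The step drawn here, read from left to right, is a hetero-Diels-Alder reaction of a diene with a heterodienophile.

C8-C4 and C3-O5 are the new bonds. C4-O5, C2-C3 and C8-C9 drop to single bonds, and C9-C2 rises to a double bond. The path studied here is the exo one.

The forecaster reasoned that the inductive pull of the acetal would help the reaction. It argued that this group would be no strong conjugating activator. The forecaster assumed that aldehydes were weaker dienophiles than alkenes bearing carbonyl groups. For the energy of reaction, the forecaster reasoned that a carbon-carbon pi bond and a carbon-oxygen pi bond would be traded for new sigma bonds. It thought that lost conjugation between diene and furan would offset part of that gain. The forecaster judged that an aldehyde would release less energy than an all-carbon partner.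

For the numbers that follow, unless something else is named, an energy here is an electronic energy at ωB97M-V/def2-TZVP on geometries from B3LYP-D3(BJ)/def2-SVP in the gas phase and a barrier is counted from the separated molecules. The calculation arrives at a 17.8 kcal/mol barrier at ωB97M-V/def2-TZVP//B3LYP-D3(BJ)/def2-SVP in the gas phase, in electronic energy, above the separated molecules. As for the height of the climb, the blind forecast of 25.0 kcal/mol for the barrier in electronic energy above the separated molecules at ωB97M-V/def2-TZVP//B3LYP-D3(BJ)/def2-SVP in the gas phase came out 7.2 kcal/mol too high.

The first correction yields a 20.0 kcal/mol barrier at ωB97M-V/def2-TZVP//B3LYP-D3(BJ)/def2-SVP in the gas phase, in electronic energy with zero-point energy, above the separated molecules. Next stands a 19.0 kcal/mol barrier at ωB97M-V/def2-TZVP//B3LYP-D3(BJ)/def2-SVP in the gas phase, in enthalpy, above the separated molecules.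

The free energy of activation is the difference in Gibbs free energy between the saddle point and the separated molecules, the quantity that enters the rate of the step.

The harmonic treatment of the vibrations yields a 34.1 kcal/mol barrier at ωB97M-V/def2-TZVP//B3LYP-D3(BJ)/def2-SVP in the gas phase, in free energy (harmonic, 1 atm), above the separated molecules. The low modes, handled after Grimme, give a 34.7 kcal/mol barrier at ωB97M-V/def2-TZVP//B3LYP-D3(BJ)/def2-SVP in the gas phase, in free energy (low modes after Grimme, 1 atm), above the separated molecules. A change of standard state leads to a 32.2 kcal/mol barrier at ωB97M-V/def2-TZVP//B3LYP-D3(BJ)/def2-SVP in the gas phase, in free energy (harmonic, 1 M), above the separated molecules, and the same change with the Grimme treatment leads to a 32.8 kcal/mol barrier at ωB97M-V/def2-TZVP//B3LYP-D3(BJ)/def2-SVP in the gas phase, in free energy (low modes after Grimme, 1 M), above the separated molecules.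

The geometries can also stay fixed while the method varies: on the geometries optimised at B3LYP-D3(BJ)/def2-SVP, the saddle point's and those of the minima on both sides, the barrier in electronic energy above the separated molecules in the gas phase comes to 11.4 kcal/mol at B3LYP-D3(BJ)/def2-SVP, 20.4 kcal/mol at B3LYP/6-31G(d), 11.0 kcal/mol at B3LYP-D3(BJ)/6-31G(d), 14.8 kcal/mol at ωB97X-D/def2-SVP and 17.8 kcal/mol at ωB97M-V/def2-TZVP. Set against the geometry's own level, from B3LYP-D3(BJ)/def2-SVP to B3LYP/6-31G(d)//B3LYP-D3(BJ)/def2-SVP the barrier, counted from the separated molecules, rises by 9.0 kcal/mol; both barriers are in electronic energy in the gas phase. A second comparison concerns the basis set: from B3LYP-D3(BJ)/def2-SVP to B3LYP-D3(BJ)/6-31G(d)//B3LYP-D3(BJ)/def2-SVP the barrier, counted from the separated molecules, moves by 0.4 kcal/mol: the two values count as about the same; both barriers are in electronic energy in the gas phase. Third, from B3LYP-D3(BJ)/def2-SVP to ωB97X-D/def2-SVP//B3LYP-D3(BJ)/def2-SVP the barrier, counted from the separated molecules, rises by 3.4 kcal/mol; both barriers are in electronic energy in the gas phase.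

The step ends with a -23.0 kcal/mol reaction energy at ωB97M-V/def2-TZVP//B3LYP-D3(BJ)/def2-SVP in the gas phase, in electronic energy, between the minima at the two ends of the path. The optimisation level returns a -17.2 kcal/mol reaction energy at B3LYP-D3(BJ)/def2-SVP in the gas phase, in electronic energy, between the minima at the two ends of the path. Relaxing the two sides apart yields a -29.2 kcal/mol reaction energy at ωB97M-V/def2-TZVP//B3LYP-D3(BJ)/def2-SVP in the gas phase, in electronic energy, between the separate, relaxed molecules of the two sides. The blind forecast of -20.0 kcal/mol for the reaction energy in electronic energy between the separate, relaxed molecules of the two sides at ωB97M-V/def2-TZVP//B3LYP-D3(BJ)/def2-SVP in the gas phase came out 9.2 kcal/mol too high.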